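Which groups sit at the reacting atoms of `O=[C:9]([CH:5]=[N+:1]=[N-:3])[CH2:2]C1CC1`? C9 is a carbonyl carbon, bonded to oxygen, C5 and C2. C5 carries one hydrogen and the diazo group, in which N1 bears the formal positive charge and N3 the formal negative charge. C2 is a methylene carbon that carries a cyclopropyl group.

What stands on the other side? `[N:3]#[N:1]` is dinitrogen, made of N3 and N1, and `O=[C:9]=[CH:5][CH2:2]C1CC1` is a ketene.

As drawn, from left to right, this step is a Wolff rearrangement.

Which bonds are new and which are gone? C2-C5 forms. C2-C9 breaks, and C5-N1 breaks. C9-C5 rises to a double bond. N1-N3, drawn double in the reactant, is a triple bond in dinitrogen.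

What surrounds the reacting atoms in the product? In the ketene, C9 has two neighbours, oxygen and C5, and C5 bears hydrogen and C2.

Only the level of the energy changes: the geometries are those of B3LYP-D3(BJ)/def2-SVP; all energies are electronic energies in the gas phase; a reaction energy is the difference between the separate, relaxed molecules of the two sides. From B3LYP/def2-SVP to B3LYP-D3(BJ)/def2-SVP this step's reaction energy goes from -24.3 kcal/mol to -22.2 kcal/mol: a shift of +2.1 kcal/mol. Over 110 counted steps of this class, shifts run from +2.1 kcal/mol to +3.8 kcal/mol in eight cases of ten, with a median of +3.0 kcal/mol; among those counted, this step lies at the lower end of that span. On a further step of the class, the estimate of the reaction energy at B3LYP-D3(BJ)/def2-SVP is the value at B3LYP/def2-SVP plus 3.0 kcal/mol, allowing 0.9 kcal/mol (how far the span above reaches from its median); the margin is on the shift between the two levels alone, not on how accurate either level is. For this step the rule yields -24.3 kcal/mol plus 3.0 kcal/mol, that is -21.3 kcal/mol, where B3LYP-D3(BJ)/def2-SVP gives -22.2 kcal/mol; the difference, 0.9 kcal/mol, is inside the margin. B3LYP-D3(BJ)/def2-SVP puts this step's reaction energy too high: on the same geometries ωB97M-V/def2-TZVP gives -33.3 kcal/mol.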